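The drawn structures open the question: `O1c2cc(O[C@@H]3O[C@H](CO)[C@H]([C@H](O)[C@H]3O)O)cc(O)c2C(=O)C[C@H]1c1[c:6]c(cc(c1)O)OC[CH:8]=[CH2:2]>>Oc1c2c(cc(O[C@@H]3O[C@@H]([C@@H](O)[C@@H]([C@H]3O)O)CO)c1)O[C@H](c1[c:6]3c(OC[C@H:8]3[CH2:2])cc(c1)O)CC2=O`. C6 is an aromatic ring carbon with no hydrogen, and it carries the radical. One of its ring neighbours bears the ether oxygen of the allyl group; the other bears the ring system that holds the ketone and the sugar. Along the allyl chain, the oxygen is joined to a methylene group, that methylene to C8, and C8 by a double bond to the terminal methylene C2.

Which bonds have to change? C8-C6 forms, and C2-C8 falls to a single bond. In the product, C8 belongs to the new ring and C2 is a methylene radical attached to it. What happens here is an attack of an aryl radical on an allyl group that closes a five-membered ring.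

How far apart are C8 and C6 in the transition structure, and what has become of the double bond there? The computed saddle point shows C8-C6 measuring 2.28 Å at the saddle point and C2-C8 at 1.35 Å in the transition state. What do the two sides show for comparison? The double bond of the allyl group shows a C2-C8 length of 1.32 Å at the path's reactant end. The finished ring shows a C8-C6 distance of 1.52 Å at the path's product end, beside C2-C8 measuring 1.49 Å at the product end.

How high is the barrier to this closure? For the energies, barriers start from the path's first minimum, in gas-phase free energy (low modes after Grimme, at 298 K and 1 atm). A neural network potential named OrbMol v2 yielded both energies and geometries. The step faces a 3.1 kcal/mol barrier. And where does the step finish? For the whole step the computation returns a reaction energy that comes to -30.6 kcal/mol from the first minimum to the last. The barrier is that of one starting conformer. The potential stands in for ωB97M-V with def2-TZVPD.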